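Student: What can I read off this step, `CCC(=O)C[C@@:3]1([Cl:5])[N:8]=[N:2]1>>CCC(=O)C[C:3][Cl:5].[N:8]#[N:2]`, and what does it give?

Tutor: Begin at C3, the carbon that carries both reacting bonds. The chlorine Cl5 sits directly on it, and the neighbouring methylene group leads to a ketone carbonyl with an ethyl group beyond it. As drawn, from left to right, this step is a loss of dinitrogen from a diazirine to a carbene. On the left stands one molecule, `CCC(=O)C[C:3]1([Cl:5])[N:8]=[N:2]1`, whose three-membered ring holds a double bond between its two nitrogen atoms. On the right stand two molecules: the carbene `CCC(=O)C[C:3][Cl:5]` and dinitrogen `[N:8]#[N:2]`. C3-N8 breaks and C3-N2 breaks in the same step, and these two nitrogen atoms leave as one molecule. As drawn, the product side has no new bond between atoms that were apart: N8-N2 is a double bond on the left and a triple bond on the right. No atom bears a formal charge on either side. C3 has four bonds in the reactant and two in the carbene, where it carries no hydrogen.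

In this class one molecule becomes two; both reaction energies are taken between the separate, relaxed molecules of the two sides, the reactant side's energy being taken off the product side's; the level is B3LYP-D3(BJ)/def2-SVP in the gas phase, for geometries and harmonic frequencies too; free energies are for ideal gases at 298.15 K, each species at 1 atm. This step's reaction energy: 13.9 kcal/mol in electronic energy, -1.5 kcal/mol in free energy; the correction is -15.4 kcal/mol. By itself the entropy term is -12.6 kcal/mol: each of the two products has translation and rotation of its own, where the one reactant had a single share; beside the entropy term stands -2.8 kcal/mol of zero-point energy and thermal enthalpy. Leaving the class aside and counting all 8,144 computed steps in which one molecule becomes two, none larger than 24 non-hydrogen atoms, around a median of -15.1 kcal/mol, four in five of the corrections lie from -17.1 kcal/mol to -13.3 kcal/mol; without a class to go by, the estimate is the electronic reaction energy less 15.1 kcal/mol, give or take 2.0 kcal/mol. The margin is too narrow for some kinds of splitting, though, which take off about 18 kcal/mol. For the 107 steps counted in this class alone the correction has a median of -14.3 kcal/mol and spans -14.8 kcal/mol to -12.9 kcal/mol in four cases of five; this step lies under that range. To estimate the reaction energy in free energy of a further step of this class, take 14.3 kcal/mol off its electronic reaction energy and allow 1.4 kcal/mol, as far as that range reaches from the median; the two margins come from how far the corrections scatter; the error of the level itself is in neither. For this step the count of molecules alone leads to -1.2 kcal/mol, the calculation to -1.5 kcal/mol: a gap of 0.3 kcal/mol, inside the count's margin of 2.0 kcal/mol. By the class's median, 13.9 kcal/mol less 14.3 kcal/mol, the estimate for this step is -0.4 kcal/mol: a gap of 1.1 kcal/mol to the computed -1.5 kcal/mol, inside the class's margin of 1.4 kcal/mol; the nearer estimate is the coarser one; a step beyond the end of the class's range that lies nearer the median can still lie inside the class's margin, which is that range's longer side. B3LYP-D3(BJ)/def2-SVP puts this step's electronic reaction energy too high: on the same geometries ωB97M-V/def2-TZVP gives +7.6 kcal/mol.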